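`C1C[N:2]([CH3:8])[C:5]1=[O:1]`

Bonds to sort out here, for later me: C8-O1 to make, C8-N2 to break, in `C1C[N:2]([CH3:8])[C:5]1=[O:1]>>C1C[N:2]=[C:5]1[O:1][CH3:8]`. The bonds that change in this step: a carbon-oxygen bond forms, a carbon-nitrogen bond breaks, a carbon-nitrogen single bond becomes a double bond and a carbon-oxygen double bond becomes a single bond; the members of its class, steps that start from one molecule, drawn from two public data sets and recomputed here, share this pattern. In the steps of one class the same bonds change and the same ones share an atom; the members have at most 10 non-hydrogen atoms.

The reactant is a neutral beta-lactam with a methyl group on the ring nitrogen: a four-membered ring of N2, C5 and two methylene carbons. N2 carries three carbons, namely C8, C5 and one ring methylene, and it has no hydrogen. C5 is the carbonyl carbon, bonded to N2, to the other ring methylene and, by a double bond, to O1. O1 has no other neighbour. C8 is the methyl carbon, with three hydrogens, and N2 is its one heavy-atom partner. N2 and O1 both stand on C5, which makes N2, C5 and O1 a three-atom chain with C8 on its nitrogen end. In this step C8 changes partner within that chain: C8-N2 breaks and C8-O1 forms, while N2-C5 rises to a double bond and C5-O1 drops to a single bond. At the saddle point the reacting atoms C8, O1, C5 and N2 form a ring of four atoms. The product is a neutral cyclic imidate. New in it are the methoxy group on C5, with O1 now bearing C8, and the ring double bond from C5 to N2, which now bears C5 and one ring methylene.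

Both barriers count from the minimum at the reactant end of the path, at B3LYP-D3(BJ)/def2-SVP, with geometries and harmonic frequencies of that level, as an ideal gas at 298.15 K and 1 atm; in this class one molecule passes through the saddle point. A Gibbs free energy of activation adds to the electronic barrier the changes in zero-point energy, thermal enthalpy and, times minus the temperature, entropy. For this step the calculation gives 85.4 kcal/mol in electronic energy and 82.5 kcal/mol in free energy: its correction is -2.9 kcal/mol. A lone molecule gives up neither its translation nor much of its rotation on the way up, so the entropy term stays small: -0.3 kcal/mol. 111 steps counted for the class: a median correction of -2.3 kcal/mol, four in five between -3.1 kcal/mol and -1.1 kcal/mol; this step's correction lies inside that range. With 2.3 kcal/mol taken off, the electronic barrier met the barrier in free energy within 1.2 kcal/mol in at least four of five counted steps; the same serves for a further step of the class. 85.4 kcal/mol less 2.3 kcal/mol leaves 83.1 kcal/mol; computed: 82.5 kcal/mol; the gap, 0.6 kcal/mol, lies inside the margin.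

How often such an estimate holds was counted on some computed cases of the class; for further cases it may hold less often.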